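`COC(=O)OC[C@@:2]1([Cl:6])[N:4]=[N:7]1`

C2 carries a chlorine, Cl6, and a methylene carbon, and that methylene carbon is bonded to an oxygen of a methyl carbonate group. C2 is also the one carbon of the ring on the left of this reaction: `COC(=O)OC[C@@:2]1([Cl:6])[N:4]=[N:7]1>>COC(=O)OC[C:2][Cl:6].[N:4]#[N:7]`. As drawn, from left to right, this step is a loss of dinitrogen from a diazirine to a carbene.

The molecule on the left holds a three-membered ring of one carbon and two nitrogens. Within that ring, C2 has a single bond to N4 and a single bond to N7, and N4 and N7 share a double bond. Each ring nitrogen has no substituent: its neighbours are C2 and the other nitrogen. The right side shows two separate molecules. One is dinitrogen, made of N4 and N7 alone, with a triple bond between them. The other is the carbene, which holds the methyl carbonate group, the methylene carbon, C2 and Cl6. C2 has four neighbours on the left and two on the right, Cl6 and the methylene carbon, and it bears no hydrogen on either side. C2-N4 and C2-N7 break, and the ring opens. No pair of atoms that stands apart on the left is bonded on the right. No atom on either side carries a formal charge.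

The geometries come from B3LYP-D3(BJ)/def2-SVP and stay the same at both levels; by reaction energy is meant the difference between the separate, relaxed molecules of the two sides; all energies are electronic energies in the gas phase. This step's reaction energy reads 8.5 kcal/mol at B3LYP/def2-SVP and 11.4 kcal/mol at B3LYP-D3(BJ)/def2-SVP: the reaction energy shifts by +2.9 kcal/mol. In this class, with 107 steps counted, the median shift is +3.3 kcal/mol, with eight of ten between +2.5 kcal/mol and +4.5 kcal/mol; among those counted, this step lies inside that span. On a further step of the class, add 3.3 kcal/mol to the value at B3LYP/def2-SVP, and the result estimates that step's reaction energy at B3LYP-D3(BJ)/def2-SVP, usually to within 1.2 kcal/mol, that span's farthest reach from its median; that margin is on the change of level alone. Worked on this step, 8.5 kcal/mol plus 3.3 kcal/mol makes 11.8 kcal/mol, where B3LYP-D3(BJ)/def2-SVP gives 11.4 kcal/mol, 0.4 kcal/mol away, inside the margin.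

How often such an estimate holds was counted on some computed cases of the class; for further cases it may hold less often.

With the geometries unchanged, a better level, ωB97M-V/def2-TZVP, gives this step a reaction energy of +5.4 kcal/mol.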